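Bonds to make and break, as drawn in `C[N:1]=[CH2:4].[H]/N=[CH:6]\[NH2:2]>>[H]/N=[CH:6]\[N:1](C)[CH2:4][NH2:2]`: C4-N2 and N1-C6 form, N2-C6 breaks. By its class are meant the steps of two public data sets, computed anew, that share its pattern of bonds formed, broken and changed in order between the same elements.

Two neutral molecules go in and one neutral molecule comes out, and all atoms on both sides are formally uncharged. The imine `[CH2:4]=[N:1]C` has three heavy atoms in a chain: a methyl carbon, N1 and C4. N1 bears the methyl group and no hydrogen, and its double bond runs to C4, a methylene carbon with two hydrogens and nothing else beyond N1. The other molecule is formamidine, `[H]/N=[CH:6]\[NH2:2]`. Its central carbon C6 bears one hydrogen, a double bond to an unlabelled imino nitrogen with its own hydrogen, and a single bond to N2, an amino nitrogen with two hydrogens.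

The change is a swap of partners. N2 parts from C6 and attaches to C4. N1 stays attached to C4 and attaches to C6 as well. C4-N1 drops to a single bond. The imino nitrogen and its double bond to C6 appear on both sides as drawn, and no hydrogen changes atom: N2 keeps two, C4 keeps two, C6 keeps one. At the saddle point the reacting atoms N1, C4, N2 and C6 form a ring of four atoms. New in the product `[H]/N=[CH:6]\[N:1](C)[CH2:4][NH2:2]` are C4-N2 and N1-C6: N1 now bears the methyl group, C4 and C6, and C4 now bears N1 and a terminal amino group.

Gas phase, electronic energies, barriers from the separated molecules; the geometries come from B3LYP-D3(BJ)/def2-SVP. 54.9 kcal/mol at B3LYP/def2-SVP, 49.5 kcal/mol at B3LYP-D3(BJ)/def2-SVP: this step's barrier moves by -5.4 kcal/mol between the two. The class's own record, 106 steps computed alike: a median move of -6.7 kcal/mol, eight of ten from -8.1 kcal/mol to -5.1 kcal/mol: this step lies inside that span. Add the class's median to a barrier at B3LYP/def2-SVP: in eight of ten or more of these steps the sum lay within 1.6 kcal/mol of the barrier at B3LYP-D3(BJ)/def2-SVP; on a next step of the class allow for as much. This step's own sum, 48.2 kcal/mol, misses its barrier at B3LYP-D3(BJ)/def2-SVP by 1.3 kcal/mol: within the allowance; with nothing added the two barriers lie 5.4 kcal/mol apart; this step is one of the 106 steps counted.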